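In this case the forecaster could see the two reacting structures, the bonds that change, the level and the medium. It could see no energy and no distance from the calculation. The reaction as drawn is `CN(C)C(=O)O[c:4]1cc2oc(=O)c(Cc3ccccc3)c(CCO)c2[cH:9][cH:7]1.[CH3:6]>>CN(C)C(=O)O[C:4]1C=c2oc(=O)c(Cc3ccccc3)c(CCO)c2=[CH:9][C@@H:7]1[CH3:6]`.

The change drawn is an addition of a small carbon radical to a ring carbon of a six-membered aromatic ring.

The reacting ring carbon C7 bears a hydrogen in the substrate and is bonded to C4 and C9. C4 carries the oxygen of the dimethylcarbamate group. The benzyl group and the hydroxyethyl chain stand on the lactone ring, away from the reacting atoms. The new bond is C7-C6, and it joins the methyl carbon to C7. C4-C7 and C7-C9 are ring bonds in the substrate and are drawn as single bonds in the product, where the unpaired electron is drawn on C4.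

The forecaster reasoned that the methyl radical is nearly neutral, so polar effects should be modest. The forecaster reasoned from addition to a plain benzene ring as its reference. The fused pyrone ring should leave the benzo ring less aromatic character, and the forecaster mistakenly thought that it would also spread the adduct radical further, though the pyrone's alkene is attached meta to C7, where the radical cannot delocalise into it. The carbamate oxygen on C4 should add a little stabilisation at a spin-bearing carbon. The forecaster judged that attack at a carbon bearing hydrogen would meet no obstruction. The forecaster thought that an electron-poor lactone would slightly favour a weakly nucleophilic radical. The forecaster concluded that the barrier would lie a little below that of benzene. The forecaster expected an early transition state because the step should be exothermic, and it pictured the forming C7-C6 bond as long.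

Now to the calculation: gas-phase electronic energy is meant, measured from the isolated molecules.

The origin of the energies and structures is a neural network potential named OrbMol v2.

The addition of the methyl radical to C7 has a barrier of 8.1 kcal/mol. The barrier belongs to one initial conformer.

The blind guess of 8.0 kcal/mol for the barrier lies 0.1 kcal/mol under the calculated value.

For the overall change, the computation yields a reaction energy that comes to -17.0 kcal/mol between the separated, relaxed molecules of the two sides.

The two ring bonds at C7 appear as C4-C7 at 1.39 Å at the start of the path and C7-C9 at 1.38 Å at the start of the path. Next come C4-C7 at 1.42 Å at the saddle point and C7-C9 at 1.40 Å in the transition state. The set closes with C4-C7 at 1.50 Å at the path's end and C7-C9 at 1.50 Å at the product end.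

The new bond itself appears as C7-C6 at 1.54 Å at the path's product end. Then, for the same bond, comes C7-C6 at 2.17 Å at the saddle.

The forecast of 2.30 Å for C7-C6 is 0.13 Å longer than the calculated value. The potential mimics ωB97M-V in def2-TZVPD. The energy of the separated reactants was raised by four tenths of a kcal/mol, a correction fitted to DFT on steps of this kind.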